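`O=[C:6]1[CH2:7][C@:3](c2ccccc2)(c2ccccc2F)[O:1]1>>O=[C:6]=[O:1].Fc1ccccc1[C:3](c1ccccc1)=[CH2:7]`

`O=[C:6]1[CH2:7][C@:3](c2ccccc2)(c2cccnc2)[O:1]1>>O=[C:6]=[O:1].c1ccc([C:3](c2cccnc2)=[CH2:7])cc1`

Read from left to right, both reactions drawn here are of one class: each is a loss of carbon dioxide from a beta-lactone ([2+2] cycloreversion to an alkene).

The single change between the two structures is one group on C3: the 2-fluorophenyl member carries a 2-fluorophenyl group there, the 3-pyridyl member a 3-pyridyl group. Everything else in the two drawings is the same. Each starting material is a lactone with a four-membered ring. The ring runs from O1 to the carbonyl carbon C6, on to the methylene carbon C7, then to C3 and back to O1. C6 also holds the carbonyl oxygen outside the ring. C3 has no hydrogen: it bears O1, C7, a plain phenyl ring and the changed group.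

In both members two ring bonds break, C7-C6 and C3-O1. C7-C3 rises to a double bond. O1-C6 rises to a double bond. The changed group sits directly on C3, an atom that loses its bond to O1. In the 2-fluorophenyl group, the fluorine stands on the ring carbon next to the one bonded to C3. In the 3-pyridyl group, one ring carbon separates the ring nitrogen from the carbon bonded to C3.

C6, O1 and the carbonyl oxygen become carbon dioxide, the same molecule from both members. C3 and C7 become an alkene with a methylene end at C7, and C3 keeps its phenyl ring and the changed group.

At 1.0 kcal/mol or less a gap counts as too close to call; a barrier means, for both members, the height above the reactant at its lowest located minimum; every barrier below is computed at B3LYP-D3(BJ)/def2-SVP in the gas phase; one set of geometries, from B3LYP-D3(BJ)/def2-SVP, serves both kinds of energy, and the harmonic frequencies come from there too; zero-point-corrected means that the zero-point energy of the harmonic vibrations is added to the electronic energy.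

In electronic energy the barrier is 29.7 kcal/mol for the 2-fluorophenyl member and 27.5 kcal/mol for the 3-pyridyl member; the gap is 2.2 kcal/mol, and the lower barrier is the 3-pyridyl member's.

In the zero-point-corrected energy, the 2-fluorophenyl member has a barrier of 27.7 kcal/mol and the 3-pyridyl member one of 25.6 kcal/mol: the two lie 2.1 kcal/mol apart, and the 3-pyridyl member has the lower barrier.

Between electronic energy and the zero-point-corrected energy the two barriers move by -2.0 kcal/mol (the 2-fluorophenyl member) and -1.9 kcal/mol (the 3-pyridyl member); with its sign, as the 3-pyridyl member's barrier less the 2-fluorophenyl member's, the gap reads -2.2 kcal/mol and then -2.1 kcal/mol: a move of 0.1 kcal/mol.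

With 196 pairs of 106 reactions of this class counted, a single barrier moves by a median of 2.5 kcal/mol, the gap of a pair by a median of 0.2 kcal/mol, signs left aside; eight of ten gaps stay within 0.3 kcal/mol; among the 151 pairs with a called gap in electronic energy the order is the same in the zero-point-corrected energy for 145, the other way round for none and too close to call for 6; the count takes in this pair too.

With a further pair of the class in view, take the gap in electronic energy as the estimate of the gap in the zero-point-corrected energy, usually to within 0.3 kcal/mol; a single barrier is another matter: its median move, 2.5 kcal/mol, is at least twice the gap's, 0.2 kcal/mol; how true the harmonic treatment is lies outside these numbers.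

This pair's own move of the gap, 0.1 kcal/mol, lies within the 0.3 kcal/mol that covers eight cases of ten; the order of the two holds, with the 3-pyridyl member the lower in electronic energy as in the zero-point-corrected energy.

How often such an estimate holds was counted on some computed cases of the class; for further cases it may hold less often.

Outside that comparison, on the same geometries, the more reliable ωB97M-V/def2-TZVP gives electronic barriers of 36.8 kcal/mol for the 2-fluorophenyl member and 34.9 kcal/mol for the 3-pyridyl member.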